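`c1cc([C:9]([CH:5]=[C:10]=[O:3])=[O:1])ccn1.FC(F)(F)[CH:2]=[O:4]>>FC(F)(F)[C@H:2]1[O:1][C:9](c2ccncc2)=[CH:5][C:10](=[O:3])[O:4]1`

`c1cc([C:9]([CH:5]=[C:10]=[O:3])=[O:1])ccn1.[CH2:2]=[O:4]>>c1cc([C:9]2=[CH:5][C:10](=[O:3])[O:4][CH2:2][O:1]2)ccn1`

The two reactions shown share their class: either one, taken from left to right as drawn, is a [4+2] cycloaddition of an alpha-oxoketene with a carbonyl compound to a 1,3-dioxin-4-one.

The trifluoromethyl member and the hydrogen member share one molecule on the left-hand side: a pyridine ring bears the carbonyl carbon C9, which holds O1 by a double bond and is joined to C5, and C5 belongs to the ketene unit that ends in C10 and O3. Beside this molecule, each left-hand side has a carbonyl compound with a double bond between C2 and O4. The right-hand side of each reaction is a single molecule, with a six-membered ring made up of O1, C2, O4, C10, C5 and C9. That molecule has two bonds that the left-hand side lacks: O1-C2 and C10-O4. No bond is lost outright. C2-O4, O1-C9 and C5-C10 each drop to a single bond, and C9-C5 rises to a double bond. The ring therefore holds one carbon-carbon double bond, with the pyridine ring on C9 and O3 as a carbonyl oxygen on C10, outside the ring.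

The one group that is changed stands on C2. In the trifluoromethyl member, C2 carries a trifluoromethyl group and a hydrogen on both sides of the reaction; in the hydrogen member, a second hydrogen takes the place of that group. C2 is itself an atom whose bonds change, and on the right-hand side it is the ring atom between O1 and O4.

The four numbers rest on the structures optimised at B3LYP-D3(BJ)/def2-SVP; neither the kind of energy nor the medium changes: each number is an electronic reaction energy in the gas phase; either member's reaction energy is a difference between the separate, relaxed molecules of the two sides: right-hand side less left-hand side; a difference of 1.0 kcal/mol or less is too close to call; above that, the lower reaction energy is the more negative or less positive one.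

For the reaction energy at M06-2X/def2-TZVP the calculation returns -35.3 kcal/mol for the trifluoromethyl member and -37.9 kcal/mol for the hydrogen member: a difference of 2.6 kcal/mol, and the hydrogen member lies lower.

The trifluoromethyl member has a reaction energy of -32.8 kcal/mol at ωB97M-V/def2-TZVP, the hydrogen member one of -35.0 kcal/mol; the difference comes to 2.2 kcal/mol, and the lower value belongs to the hydrogen member.

On paper, the hydrogen member's reaction forwards and the trifluoromethyl member's backwards add up to an exchange, whose energy is the hydrogen member's reaction energy less the trifluoromethyl member's.

Between M06-2X/def2-TZVP and ωB97M-V/def2-TZVP the shifts in reaction energy are +2.5 kcal/mol for the trifluoromethyl member, +2.9 kcal/mol for the hydrogen member; with its sign, the difference is -2.6 kcal/mol before and -2.2 kcal/mol after the change, 0.4 kcal/mol apart.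

From 468 reactions of this class 824 pairs were formed and counted: the median sizes are 1.9 kcal/mol for the shift of a reaction energy and 0.3 kcal/mol for the change of a difference; in eight pairs out of ten the change stays at 0.5 kcal/mol or less; a lower member can be named at M06-2X/def2-TZVP in 567 pairs: at ωB97M-V/def2-TZVP the same member is lower in 527, the other in none, and the call is too close in 40; this pair is part of that count.

Looking ahead to the next pair of this class, take the difference as it stands at M06-2X/def2-TZVP and use that value at ωB97M-V/def2-TZVP: eight pairs out of ten stay within 0.5 kcal/mol; the lower member stays the lower in 527 of 567 pairs that can be ranked; one reaction energy alone shifts by 1.9 kcal/mol in the median, at least double the 0.3 kcal/mol of a difference; whether either level is right in itself, these counts do not say.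

The rule, applied to this pair, misses by 0.4 kcal/mol, within the 0.5 kcal/mol allowed; the ranking is the same both times: the hydrogen member lies lower at M06-2X/def2-TZVP and at ωB97M-V/def2-TZVP.

How often such an estimate holds was counted on some computed cases of the class; for further cases it may hold less often.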